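`COC(=O)C[CH:5](CC(=O)OC)[S:2][S@@:8](C)=[O:1]`

Two methylene arms, each ending in a methyl ester group, sit on the carbon C5 in the step `COC(=O)C[CH:5](CC(=O)OC)[S:2][S@@:8](C)=[O:1]>>COC(=O)C[C:5](CC(=O)OC)=[S:2].C[S:8][OH:1]`. As drawn, from left to right, this step is a syn elimination of a thiosulfinate over five centres, giving a thiocarbonyl compound and a sulfenic acid.

In the reactant `COC(=O)C[CH:5](CC(=O)OC)[S:2][S@@:8](C)=[O:1]`, C5 also carries the hydrogen H5 and the sulfur S2, and H5 is the only hydrogen on C5. Each methylene stands between C5 and the carbonyl carbon of its ester group. S2 is bonded to a second sulfur, S8, which bears a methyl group and the oxygen O1, drawn with a double bond; S8 is drawn as a stereocentre. H5 passes from C5 to O1: the H5-C5 bond breaks and the H5-O1 bond forms. The S2-S8 bond breaks in the same step. C5-S2 rises to a double bond, and S8-O1 drops to a single bond. At the saddle point the reacting atoms C5, S2, S8, O1 and H5 form a ring of five atoms. The thiocarbonyl compound `COC(=O)C[C:5](=[S:2])CC(=O)OC` has S2 as its thiocarbonyl sulfur on C5, with a methylene arm on either side. The sulfenic acid `C[S:8][OH:1]` has S8 bonded to the methyl group and to O1, and O1 bonded to the former H5; S8 carries no stereo mark in this structure.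

No structure was relaxed in a solvent model: each such model acts on the gas-phase geometries as they are; as its zero a barrier has the reactant at its lowest located minimum; all barriers rest on electronic energies from B3LYP-D3(BJ)/def2-SVP. This step has a barrier of 16.4 kcal/mol in the gas phase and one of 16.5 kcal/mol in a conductor-like polarizable continuum model of acetonitrile, a shift of +0.1 kcal/mol with the change of medium. Looking at all 89 counted steps of this class, the median of the shifts is +0.9 kcal/mol, and +0.1 kcal/mol to +1.5 kcal/mol is the span of eight in ten; this step is one of the counted; it lies at the lower edge of that span. With a further step of the class in view, to get the barrier in the conductor-like model of acetonitrile, add 0.9 kcal/mol to the one in the gas phase, the margin being 0.8 kcal/mol, the span's greatest distance from the median; the margin speaks of the shift alone and leaves open whether the continuum model is right; at 0.8 kcal/mol the margin is over half of the median's 0.9 kcal/mol: the rule says which way the barrier shifts rather than how far. With this step's own numbers the rule reads 16.4 kcal/mol plus 0.9 kcal/mol, or 17.3 kcal/mol, beside 16.5 kcal/mol computed in the conductor-like model of acetonitrile; the gap, 0.8 kcal/mol, lies inside the margin; had nothing been added, only 0.1 kcal/mol would lie between the two: this step is served better without the rule. Oxidised sulfur needs a larger basis than def2-SVP. With the geometries unchanged, a better level, ωB97M-V/def2-TZVP, gives this step a gas-phase barrier of 26.5 kcal/mol.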